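A: The forecaster could see the drawn structures and the list of bonds that change. It could see no number from the calculation. The drawing is this: `[c:7]1(-c2ccc(cc2)N2C[C@H](CO)OC2=O)[cH:9][c:5](c(cc1F)F)[O:4][CH2:3][CH:8]=[CH2:6]>>[C:7]1([C@@H:9]([CH2:6][CH:8]=[CH2:3])[C:5](=[O:4])C(F)=CC=1F)c1ccc(cc1)N1C(O[C@H](C1)CO)=O`

B: Read it for me. What hangs on what in the reactant?

A: O4 sits on the ring carbon C5 and carries an allyl group through C3, whose chain runs on to C8 and the terminal C6. C9 is a ring carbon bearing hydrogen, and it lies between C5 and C7. C7 carries a second aryl ring. Two fluorines sit on the first ring, one on the carbon next to C5 and one on the carbon next to C7.

B: And across the arrow?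

A: C6-C9 forms and C3-O4 breaks. O4-C5 becomes a double bond, C8-C3 becomes double, and C6-C8 drops to a single bond. In the product C9 bears hydrogen and the allyl group, and C5 is a carbonyl carbon.

B: What is the class?

A: What happens here is a Claisen rearrangement of an allyl aryl ether.

B: What did the forecaster make of the energy?

A: The forecaster reasoned that the ring would give up its benzene character on becoming a dienone. It thought this loss would be only partly repaid at the saddle point. It thought the two fluorines might trim the barrier slightly.

B: And the shape of the transition state?

A: The forecaster pictured a somewhat dissociative transition state. It expected an endothermic step, with bond breaking running ahead of carbon-carbon bond formation. It expected C6-C9 to be a little longer than C3-O4 there.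

B: What stands behind the numbers we compare with that?

A: The neural network potential OrbMol v2 gave both energies and geometries. Energies are gas-phase electronic energy, counted from the minimum on the reactant side, except where stated.

B: How high is the step?

A: The computation yields a 36.4 kcal/mol barrier. The blind guess of 37.0 kcal/mol for the barrier was 0.6 kcal/mol too high. The path began from one initial conformer.

B: How do the two sides compare?

A: The step carries a reaction energy of 8.8 kcal/mol, between the two end minima.

B: Now the bonds. What do you mean by their orders?

A: The bond orders are Wiberg values, taken from GFN2-xTB. Around C5 and C9 the computation finds C5-C9 with a bond order of 1.20 in the transition state, C9-C7 with a bond order of 1.20 and O4-C5 with a bond order of 1.45. In the allyl unit come C8-C3 with a bond order of 1.49 and C6-C8 with a bond order of 1.44.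

B: The new bond?

A: It comes out with a C6-C9 length of 1.56 Å in the path's last minimum. Beside that stand C6-C9 with a bond order of 0.37 at the saddle point and C6-C9 measuring 2.13 Å at the saddle point. The guess of 2.35 Å for C6-C9 was 0.22 Å too long.

B: And the ether bond?

A: Its computed geometry has C3-O4 of length 1.44 Å at the start of the path. Set against it are C3-O4 with a bond order of 0.32 at the saddle point and C3-O4 measuring 2.06 Å in the transition structure. The guess of 2.25 Å for C3-O4 proved 0.19 Å too long. The potential stands in for ωB97M-V/def2-TZVPD. To match DFT on similar steps, the energy of the saddle point was lowered by three tenths of a kcal/mol.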